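The bonds to be made and broken carry their atom labels in this scheme: `[CH3:5][OH:6].CC(C)(C)C/[CH:9]=[N:1]/C>>[CH2:5]=[O:6].CC(C)(C)C[CH2:9][NH:1]C`. The step drawn here, read from left to right, is an uncatalysed transfer of two hydrogens from an alcohol to an imine.

Two bonds have to be made, H5-C9 and H6-N1, and two have to be broken, H5-C5 and O6-H6. Beside those four, C5-O6 rises to a double bond and C9-N1 drops to a single bond.

Methanol, `[CH3:5][OH:6]`, is the alcohol: one carbon, C5, joined to the oxygen O6. C5 carries three hydrogens, and H5 is the one of them that moves; the other two remain on C5 on both sides of the scheme. O6 carries one hydrogen, H6.

The imine, `C/[N:1]=[CH:9]/CC(C)(C)C`, has its double bond between C9 and N1. N1 bears a methyl group. C9 bears one hydrogen and a methylene group, and that methylene carries a tert-butyl group. Neither the methyl group on N1 nor the tert-butyl group has a bond on the list of changes.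

The hydrogens pair off carbon to carbon and oxygen to nitrogen: H5 leaves C5 for C9, and H6 leaves O6 for N1. Two molecules stand on the left of the scheme and two on the right, and every atom is drawn without a formal charge.

Methanol ends up as formaldehyde, `[CH2:5]=[O:6]`: C5 now bears two hydrogens and a double bond to O6, and O6 bears no hydrogen. The imine ends up as the secondary amine `C[NH:1][CH2:9]CC(C)(C)C`: C9 now bears the former H5 beside its original hydrogen, and N1 now bears the former H6.

Both barriers count from the separated molecules, at B3LYP-D3(BJ)/def2-SVP, with geometries and harmonic frequencies of that level, as ideal gases at 298.15 K and 1 atm each; in this class two molecules meet at the saddle point. The Gibbs free energy of activation is the electronic barrier plus the changes in zero-point energy and thermal enthalpy, plus the entropy term, which is minus the temperature times the change in entropy. 19.0 kcal/mol in electronic energy, 30.1 kcal/mol in free energy: a correction of +11.1 kcal/mol. Two molecules become one unit at the saddle point, so free motion turns into vibration: the entropy term alone comes to +13.3 kcal/mol. In the 76 reactions counted for this class the median correction is +10.6 kcal/mol, four in five from +10.0 kcal/mol to +12.3 kcal/mol; here it lies inside that range. What to try on a further reaction of the class: add 10.6 kcal/mol, allow a margin of 1.7 kcal/mol; at least four cases in five stayed inside that. Here: 19.0 kcal/mol plus 10.6 kcal/mol makes 29.6 kcal/mol, against 30.1 kcal/mol computed: 0.5 kcal/mol apart, inside the margin.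

How often such an estimate holds was counted on some computed cases of the class; for further cases it may hold less often.

This step's electronic barrier is better taken from ωB97M-V/def2-TZVP, which on the same geometries gives 29.8 kcal/mol.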